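The bonds to make in `N[C:7](N)=[N:4]O.C/[CH:3]=[CH:6]\N>>C[C@@H:3]1[N:4](O)[C:7](N)(N)[C@@H:6]1N` are C6-C7 and C3-N4, and the two to take down to single bonds are C6-C3 and C7-N4. What changes in this step is this: a carbon-carbon bond forms, a carbon-nitrogen bond forms, a carbon-carbon double bond becomes a single bond and a carbon-nitrogen double bond becomes a single bond; the class of this step holds steps that start from two molecules, taken from a public data set and computed anew, that share one pattern of such changes with it. In the steps of one class the same bonds change and the same ones share an atom; the members have at most 10 non-hydrogen atoms. One molecule is hydroxyguanidine: C7 is its central carbon, carrying two amino groups and a double bond to N4, and N4 carries a hydroxy group. The other is a small alkene with a methyl group on C3 and an amino group on C6, each of these two carbons also bearing one hydrogen, and the methyl and amino groups are drawn cis across C6-C3. The new bonds join the two molecules crosswise: the amino-bearing carbon C6 goes to C7, and the methyl-bearing carbon C3 goes to N4. At the saddle point the reacting atoms C3, C6, C7 and N4 form a ring of four atoms. The product holds a new four-membered ring, an azetidine: N4 is now a ring nitrogen bearing the hydroxy group, C7 a ring carbon bearing two amino groups, and C3 and C6 are stereocentres, with methyl on C3 and amino on C6 drawn cis on the ring. Geometries from B3LYP-D3(BJ)/def2-SVP; on them electronic energies in the gas phase, barriers from the separated molecules. From B3LYP-D3(BJ)/def2-SVP to ωB97M-V/def2-TZVP this step's barrier goes from 59.6 kcal/mol to 64.7 kcal/mol: by +5.1 kcal/mol. In its class, 85 steps computed alike, the same change comes to +2.7 kcal/mol in the median and to between +1.2 kcal/mol and +4.6 kcal/mol in eight of ten: this step lies over the upper end of that span. Take the barrier at B3LYP-D3(BJ)/def2-SVP of a next step computed alike and add the median of its class; the barrier at ωB97M-V/def2-TZVP should lie within 1.9 kcal/mol of that: eight of ten or more of the counted steps lay inside. On this step itself the barrier at B3LYP-D3(BJ)/def2-SVP lies 5.1 kcal/mol from the one at ωB97M-V/def2-TZVP; the median added brings it to 62.3 kcal/mol, 2.4 kcal/mol away: outside the allowance. This step is one of the 85 steps counted.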